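Groups at the reacting atoms, from the drawing alone. On the left, `CC(C)(C)C=[C:9]=[O:4]` has a tert-butyl group on the carbon next to C9, and C9 is doubly bonded to O4. Beside it, `O=[C:6]=[CH:1]C(F)(F)F` has a trifluoromethyl group and one hydrogen on C1, and C1 is doubly bonded to C6. On the right stands a single molecule, `CC(C)(C)/C=[C:9]1\[O:4][C:6](=O)[C@H:1]1C(F)(F)F`. The step drawn here, read from left to right, is a [2+2] cycloaddition of two ketenes to a 4-alkylidene beta-lactone (the diketene type).

Two bonds form: C1-C9 and C6-O4. C1-C6 drops to a single bond. C9-O4 drops to a single bond as well. The result is a four-membered ring that holds two atoms from each ketene: C9 and O4 from the tert-butyl ketene, C6 and C1 from the trifluoromethyl ketene. C6 is now the carbonyl carbon of that ring, and O4 is the ring oxygen. C9 carries a double bond outside the ring to the carbon with the tert-butyl group, drawn with that group on the same side as O4. C1 is now a stereocentre, and the product is drawn with one defined configuration there.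

In this class two molecules become one; the geometries, the harmonic frequencies and the energies all come from one level, B3LYP-D3(BJ)/def2-SVP in the gas phase; a reaction energy here is the product side's energy less the reactant side's, taken between the separate, relaxed molecules of the two sides. This step has an electronic reaction energy of -28.6 kcal/mol; with zero-point energy it stands at -24.3 kcal/mol: a correction of +4.3 kcal/mol. The correction is a change in zero-point energy, the energy that every vibration keeps even at absolute zero: two molecules end as one, so free motion has turned into further vibrations, and the product side holds more zero-point energy. Across all classes, over 22,029 computed steps in which two molecules become one (none larger than 28 non-hydrogen atoms), the median of the corrections is +4.5 kcal/mol and four in five fall between +3.4 kcal/mol and +5.6 kcal/mol; so a step of no known class is estimated by its electronic reaction energy plus 4.5 kcal/mol, with 1.1 kcal/mol as the margin. That margin comes from the classes counted, most of them cycloadditions, and holds less often outside them. For the 134 steps counted in this class alone the correction has a median of +4.1 kcal/mol and spans +3.8 kcal/mol to +4.7 kcal/mol in four cases of five; this step lies inside that range. For a further step of the class: add 4.1 kcal/mol to its electronic reaction energy to obtain the one with zero-point energy; margin 0.6 kcal/mol, that range's farthest reach from its median; such a margin covers the correction alone and says nothing of how accurate either reaction energy is. This step by the coarser rule: -24.1 kcal/mol, against -24.3 kcal/mol from the calculation, a gap of 0.2 kcal/mol, inside that rule's margin of 1.1 kcal/mol. The class's rule on this step: -28.6 kcal/mol plus 4.1 kcal/mol gives -24.5 kcal/mol, 0.2 kcal/mol from the computed -24.3 kcal/mol, inside the class's margin of 0.6 kcal/mol; on this step neither rule is the closer.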